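`N#Cc1ccc([N:1]=[N+:2]=[N-:7])cc1.C[C:8]1=[CH:4]C1>>C[C@:8]12C[C@H:4]1[N:7]=[N:2][N:1]2c1ccc(C#N)cc1`

`CC[N:1]=[N+:2]=[N-:7].C[C:8]1=[CH:4]C1>>CC[N:1]1[N:2]=[N:7][C@@H:4]2C[C@:8]12C`

The two reactions drawn here belong to one class: read from left to right, each is a 1,3-dipolar cycloaddition of an azide to an alkene.

Both reactions use the same alkene, a cyclopropene: a three-membered carbon ring with the double bond C8-C4, a methyl group on C8, one hydrogen on C4, and a methylene as the third corner. Both also use an organic azide, a chain of three nitrogens, N1, N2 and N7, with the substituent on N1, a formal plus charge on N2 and a formal minus charge on N7.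

The bond changes are the same in the 4-cyanophenyl member and the ethyl member. Two bonds form: N1-C8 and N7-C4. The substituted nitrogen N1 ends up on the carbon with the methyl group, and the end nitrogen N7 on the carbon with the hydrogen. C8-C4 drops to a single bond, and N1-N2 drops to a single bond. No atom leaves either molecule.

The one group that is changed sits on N1, an atom that gains a new bond. In the 4-cyanophenyl member, N1 is bonded directly to a benzene ring, and the cyano group stands on the ring carbon opposite N1, next to no reacting atom. In the ethyl member, N1 is bonded to a two-carbon chain.

Each product is a fused bicycle: a five-membered ring of N1, N2, N7, C4 and C8, drawn with a double bond between N2 and N7, shares the bond C8-C4 with the three-membered carbon ring.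

Which barrier is the lower is said only for gaps over 1.0 kcal/mol; the numbers compared are electronic energies in the gas phase; no structure is optimised anew for either level: the geometries are those of B3LYP-D3(BJ)/def2-SVP; either member's barrier starts from the separated molecules.

At B3LYP-D3(BJ)/def2-SVP the barrier is 8.7 kcal/mol for the 4-cyanophenyl member and 9.5 kcal/mol for the ethyl member; at 0.8 kcal/mol apart the two are too close to call.

At B3LYP-D3(BJ)/def2-TZVP one finds a barrier of 11.8 kcal/mol for the 4-cyanophenyl member and of 13.2 kcal/mol for the ethyl member; the gap is 1.4 kcal/mol, and the lower barrier is the 4-cyanophenyl member's.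

Going from B3LYP-D3(BJ)/def2-SVP to B3LYP-D3(BJ)/def2-TZVP, the barrier of the 4-cyanophenyl member moves by +3.1 kcal/mol, that of the ethyl member by +3.7 kcal/mol; taken as the ethyl member's barrier less the 4-cyanophenyl member's, the gap is +0.8 kcal/mol at B3LYP-D3(BJ)/def2-SVP and +1.4 kcal/mol at B3LYP-D3(BJ)/def2-TZVP, a move of 0.6 kcal/mol.

Taking the counted pairs of the class together, 490 pairs of 505 reactions, by size, the median move is 4.1 kcal/mol for a barrier and 0.5 kcal/mol for a gap, and eight gaps of ten move by 1.0 kcal/mol or less; 278 of the pairs have a gap that is called at B3LYP-D3(BJ)/def2-SVP: at B3LYP-D3(BJ)/def2-TZVP the order is kept in 234 of these, turned round in none and too close to call in 44; this pair is among those counted.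

Turning to a further pair of the class, the estimate of the gap at B3LYP-D3(BJ)/def2-TZVP is the gap at B3LYP-D3(BJ)/def2-SVP, to within 1.0 kcal/mol in eight cases of ten; the barriers themselves move at least twice as far: 4.1 kcal/mol in the median against 0.5 kcal/mol; none of these numbers says how accurate either level is.

This pair's gap moves by 0.6 kcal/mol, within the 1.0 kcal/mol that eight of ten keep; and an order that cannot be called at B3LYP-D3(BJ)/def2-SVP is called at B3LYP-D3(BJ)/def2-TZVP: the lower barrier is the 4-cyanophenyl member's.

How often such an estimate holds was counted on some computed cases of the class; for further cases it may hold less often.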